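Azide cycloaddition, one group swapped. On the azide `Clc1ccc([N:8]=[N+:1]=[N-:6])cc1` the chlorophenyl ring sits on N8, N1 is the central nitrogen and N6 is the terminal one. In the alkene `CC(=O)N[C:2](C)=[CH2:9]`, C9 is a plain methylene end, and C2 carries a methyl group plus the acetamido group, attached through its nitrogen. The whole step is drawn as `Clc1ccc([N:8]=[N+:1]=[N-:6])cc1.CC(=O)N[C:2](C)=[CH2:9]>>CC(=O)N[C@@:2]1(C)[N:8](c2ccc(Cl)cc2)[N:1]=[N:6][CH2:9]1`. Two bonds form, N8-C2 and N6-C9. The product `CC(=O)N[C@:2]1(C)[CH2:9][N:6]=[N:1][N:8]1c1ccc(Cl)cc1` has a five-membered ring. The other member swaps only the group on C2: the acetyl group, attached through its carbonyl carbon, in `CC(=O)[C:2](C)=[CH2:9]`. So the change sits right on an atom that gains a bond.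

The forecaster reasoned that the lone pair of the acetamido nitrogen would push density onto C9. It expected N6 to be the electrophilic end of the azide, so N6-C9 would suit the polarity of the pair. For the acetyl member it reasoned that the group would withdraw density and make C9 electrophilic. The forecaster argued that the nucleophilic end N8 would then want C9, and that the drawn N8-C2 would run against that polarity. It expected the approach of N8 to the substituted C2 to push the acetyl barrier up as well. The forecaster concluded that the acetamido member would have the lower barrier, and it guessed a size for that gap.

What follows is electronic energy at ωB97M-V/def2-TZVP on geometries from B3LYP-D3(BJ)/def2-SVP in the gas phase, with each barrier counted from the complex of the two partners, wherever nothing else is named. The blind forecast that the acetamido member would have the lower barrier does not hold: the barrier in electronic energy above the complex of the two partners at ωB97M-V/def2-TZVP//B3LYP-D3(BJ)/def2-SVP in the gas phase for the acetyl member, 22.9 kcal/mol, is lower than that for the acetamido member, 25.8 kcal/mol. As for the size of the gap, the blind forecast of 5.0 kcal/mol for the gap by which the acetamido member would lie below the other, both barriers taken in electronic energy above the complex of the two partners at ωB97M-V/def2-TZVP//B3LYP-D3(BJ)/def2-SVP in the gas phase, came out 7.9 kcal/mol too large. Member against member, the barrier in electronic energy above the complex of the two partners at ωB97M-V/def2-TZVP//B3LYP-D3(BJ)/def2-SVP in the gas phase of the acetamido member lies 2.9 kcal/mol above that of the acetyl member. The geometries come with their own barriers: the acetamido member has a 20.6 kcal/mol barrier in electronic energy above the complex of the two partners at B3LYP-D3(BJ)/def2-SVP in the gas phase for the acetamido member. The acetyl member has a 17.8 kcal/mol barrier in electronic energy above the complex of the two partners at B3LYP-D3(BJ)/def2-SVP in the gas phase for the acetyl member.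

Now each transition state. In both members the reacting atoms form a ring of five atoms there. The acetyl member is s-trans: the oxygen of its carbonyl group lies on the side of its bond to C2 away from the double bond C2-C9. The charges are IAO charges and the bond orders are of Wiberg's kind, in the IAO basis, at B3LYP-D3(BJ)/def2-SVP. The transition state is early in both members. The swapped group sits on C2, one end of N8-C2, and that is the bond to ask about. N6-C9 closes the ring at the other end. Which of these has come further in each member? At the transition state of the acetamido member, N8-C2 is less advanced than N6-C9, and at the transition state of the acetyl member, N8-C2 is less advanced than N6-C9. The two members are about the same in the share of its change in bond order that N8-C2 has made and the share of its change in bond order that N6-C9 has made, all at the transition state. For the whole step, the reaction energy in electronic energy between the minima at the two ends of the path at ωB97M-V/def2-TZVP//B3LYP-D3(BJ)/def2-SVP in the gas phase for the acetyl member, -22.6 kcal/mol, is lower than that for the acetamido member, -20.5 kcal/mol.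

Next the charges, starting at the atom that wears the group: the charge on C2 at the transition state of the acetyl member, 0.01 e, is more negative than that at the transition state of the acetamido member, 0.17 e. Across the alkene, at the methylene end, the charge on C9 at the transition state of the acetyl member, -0.26 e, is more positive than that at the transition state of the acetamido member, -0.30 e. The terminal nitrogen carries -0.17 e on N6 at the transition state of the acetamido member, beside -0.15 e on N6 at the transition state of the acetyl member. That leaves the nitrogen carrying the chlorophenyl ring: the charge on N8 at the transition state of the acetyl member, -0.19 e, is more positive than that at the transition state of the acetamido member, -0.24 e.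

Does the barrier go along with the charge on N8 at the transition state in this pair?

In this pair the lower barrier in electronic energy above the complex of the two partners at ωB97M-V/def2-TZVP//B3LYP-D3(BJ)/def2-SVP in the gas phase goes with the less negative charge on N8 at the transition state.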